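Start at the reactant end, with all six ring atoms still joined up, and write the step down as drawn: `C[Si](C)(C)C[C@@H:8]1[CH:9]=[CH:2][CH2:6][S@:1](=O)[O:7]1>>C[Si](C)(C)C/[CH:8]=[CH:9]/[CH:2]=[CH2:6].O=[S:1]=[O:7]`. The step drawn here, read from left to right, is a retro-hetero-Diels-Alder loss of sulfur dioxide from a sultine to a diene.

Walk round the ring of the reactant. S1 carries an oxygen outside the ring and is bonded to O7 and C6. O7 goes on to C8, which holds one hydrogen and the side chain, a methylene group leading to the trimethylsilyl group. C8 is bonded to C9, C9 and C2 share the ring double bond, and C2 goes on to C6, a methylene group that closes the ring at S1. So the ring has six atoms: S1, O7, C8, C9, C2 and C6.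

Now the other side of the arrow. Two bonds break: C6-S1 and C8-O7. Sulfur dioxide leaves with S1 and O7 in it, plus the oxygen that S1 already carried. The four carbons C6, C2, C9 and C8 remain as an open chain, with the side chain still on C8 and the C9-C8 double bond drawn trans. In the bookkeeping, C6-C2 rises to a double bond, C9-C8 rises to a double bond, C2-C9 drops to a single bond, and O7-S1 gains double-bond character. No new bond appears between atoms that were apart. At the transition state the reacting atoms form a ring of six atoms, and the shape is endo.

Two conventions for everything below. Barriers are counted from the minimum at the reactant end of the path; unless something else is named they are given in electronic energy, in the gas phase, at B3LYP-D3(BJ)/def2-SVP. For the bonds, the bond orders are of Wiberg's kind, in the IAO basis and the charges are IAO charges.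

Keep an eye on C6-S1 and C8-O7 from here on. At 1% of the stretch of the path in which the bonds change the electronic energy at B3LYP-D3(BJ)/def2-SVP in the gas phase is 3.7 kcal/mol above the minimum at the reactant end of the path, with C6-S1 at 1.92 Å (bond order 0.78), C8-O7 at 1.50 Å (0.86).

Where does the transition state lie? The transition state comes at 38% of the stretch of the path in which the bonds change. Judged by how far the bond changes have come at the transition state, 52% on average (under 40% early, over 60% late), the transition state is central; the per cent of the stretch says where it lies on the way, which is another measure.

What do C6-S1 and C8-O7 look like there? At 38% of the stretch of the path in which the bonds change the electronic energy at B3LYP-D3(BJ)/def2-SVP in the gas phase is 14.6 kcal/mol above the minimum at the reactant end of the path, with C6-S1 at 2.13 Å (bond order 0.51), C8-O7 at 2.01 Å (0.36).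

How high is the barrier? The step has a 14.6 kcal/mol barrier in electronic energy above the minimum at the reactant end of the path at B3LYP-D3(BJ)/def2-SVP in the gas phase. Beside it stands a 17.8 kcal/mol barrier in electronic energy above the minimum at the reactant end of the path at ωB97M-V/def2-TZVP//B3LYP-D3(BJ)/def2-SVP in the gas phase. The path runs in one stage.

Then back to C6-S1 and C8-O7. At 50% of the stretch of the path in which the bonds change the electronic energy at B3LYP-D3(BJ)/def2-SVP in the gas phase is 13.6 kcal/mol above the minimum at the reactant end of the path, with C6-S1 at 2.24 Å (bond order 0.39), C8-O7 at 2.16 Å (0.23). At 50% of that stretch the path is not yet at its end: the energy there lies 9.0 kcal/mol above the minimum at the product end of the path. The step as a whole carries a 4.6 kcal/mol reaction energy in electronic energy between the minima at the two ends of the path at B3LYP-D3(BJ)/def2-SVP in the gas phase.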